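From `CC/[CH:2]=[N+:4](/C)[CH2-:3].C[C:1](C)=[CH2:8]>>CC[C@H:2]1[N:4](C)[CH2:3][CH2:8][C:1]1(C)C`, the bonds to make are C2-C1 and C3-C8, while C2-N4 and C1-C8 each drop to a single bond.

As drawn, from left to right, this step is a 1,3-dipolar cycloaddition of an azomethine ylide to an alkene.

The ylide is a three-atom unit of C2, N4 and C3, drawn with the formal plus charge on N4 and the formal minus charge on C3. C2 is double-bonded to N4 and carries one hydrogen and an ethyl group. N4 also carries a methyl group, and C3 is a methylene carbon. The alkene is isobutene: C1 is double-bonded to C8, C1 carries two methyl groups, and C8 is a methylene end. The product is a neutral, saturated five-membered ring of C2, N4, C3, C8 and C1, with no formal charge left on N4 or C3. In that ring the ethyl-bearing C2 stands next to the dimethyl carbon C1, and C8 stands next to C3. C2 is a stereocentre in the product, drawn with a defined configuration.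

Nothing was optimised in a solvent model: the gas-phase geometries are kept, and the energy in such a model is computed on them as they are; barriers are heights above the separated molecules; the barriers told here are electronic energies, all at B3LYP-D3(BJ)/def2-SVP. In the gas phase this step's barrier is 2.2 kcal/mol; in a conductor-like polarizable continuum model of acetonitrile it is 3.9 kcal/mol; the shift with the change of medium is +1.7 kcal/mol. In the class as counted, 168 steps, the barrier shifts by a median of +2.4 kcal/mol, in eight of ten steps by +1.6 kcal/mol to +3.5 kcal/mol; this step is one of the counted; it lies within that span. Where a further step of this class comes in, the barrier in the conductor-like model of acetonitrile is estimated as the one in the gas phase plus 2.4 kcal/mol; that estimate has a margin of 1.1 kcal/mol, the span's greatest distance from the median; no error of a continuum model is in that margin, only the spread of the shift. With this step's own numbers the rule reads 2.2 kcal/mol plus 2.4 kcal/mol, or 4.6 kcal/mol; the barrier computed in the conductor-like model of acetonitrile is 3.9 kcal/mol, so that 0.7 kcal/mol lies between the two, inside the margin; the barrier in the gas phase, left as it is, lies 1.7 kcal/mol from the value computed in the conductor-like model of acetonitrile.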